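The propyl member: `C[CH2:6][OH:4].CCC/[CH:1]=[N:3]/C>>C[CH:6]=[O:4].CCC[CH2:1][NH:3]C`

The 3-pyridyl member: `C[CH2:6][OH:4].C/[N:3]=[CH:1]/c1cccnc1>>C[CH:6]=[O:4].C[NH:3][CH2:1]c1cccnc1`

One class holds both reactions shown: taken from left to right as drawn, either one is an uncatalysed transfer of two hydrogens from an alcohol to an imine.

Same in both members: the alcohol `CCO` on the left-hand side, the aldehyde `CC=O` on the right-hand side, and one set of labels for the reacting atoms. Alongside the alcohol stands an imine with a methyl group on N3: `CCC/C=N/C` in the propyl member, `C/N=C/c1cccnc1` in the 3-pyridyl member. Alongside the aldehyde stands a secondary amine: `CCCCNC` in the propyl member, `CNCc1cccnc1` in the 3-pyridyl member.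

Bonds new on the right-hand side, for both members: H6-C1 and H4-N3. Gone from the left-hand side: H6-C6 and O4-H4. C6-O4 rises to a double bond, and C1-N3 drops to a single bond.

The one group that is changed stands on C1: a propyl chain in the propyl member, a 3-pyridyl ring in the 3-pyridyl member. C1 has bonds that change, so the group sits directly on a reacting atom, on the left-hand side and on the right-hand side alike. The chain is joined to C1 through its methylene end, the ring through a carbon two ring bonds from the ring nitrogen. That nitrogen and the end of the chain lie further off.

The structures of reactants and products were optimised once, at B3LYP-D3(BJ)/def2-SVP, and their harmonic frequencies come from that level too; a difference of 1.0 kcal/mol or less is too close to call; above that, the lower reaction energy is the more negative or less positive one; the reaction energies compared come from the single level B3LYP-D3(BJ)/def2-SVP, for the gas phase; a reaction energy is, for both members, the difference between the separate, relaxed molecules of the two sides, left-hand side subtracted from right-hand side; free energy is meant at 298.15 K, with each molecule as an ideal gas at 1 atm.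

The propyl member's reaction energy in electronic energy amounts to -5.3 kcal/mol, the 3-pyridyl member's to -2.7 kcal/mol; the difference comes to 2.6 kcal/mol, and the lower value belongs to the propyl member.

The reaction energies in free energy are -5.7 kcal/mol (the propyl member) and -3.3 kcal/mol (the 3-pyridyl member); the propyl member's reaction energy is the lower of the two, by 2.4 kcal/mol.

Run the 3-pyridyl member's reaction forwards and the propyl member's backwards, on paper: the energy of that exchange is the 3-pyridyl member's reaction energy less the propyl member's.

The propyl member's reaction energy shifts by -0.4 kcal/mol between electronic energy and free energy; the 3-pyridyl member's shifts by -0.6 kcal/mol; with its sign, the difference is +2.6 kcal/mol before and +2.4 kcal/mol after the change, 0.2 kcal/mol apart.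

For this class the count runs over 133 pairs, which draw on 123 reactions: a pair's difference changes by a median of 0.3 kcal/mol, against 0.5 kcal/mol for a reaction energy alone, both as sizes; in eight pairs out of ten the change is 0.8 kcal/mol or less; a lower member can be named in electronic energy in 91 pairs: in free energy the same member is lower in 87, the other in none, and the call is too close in 4; this pair is part of that count.

If the pair is a new one of this class, carry the difference in electronic energy over unchanged; eight times out of ten the difference in free energy lies within 0.8 kcal/mol of that; the lower member stays the lower in 87 of 91 pairs that can be ranked; single reaction energies are shifted more, but less than twice as much: 0.5 kcal/mol against 0.3 kcal/mol in the median; whether the harmonic treatment is right in itself, these counts do not say.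

The rule, applied to this pair, misses by 0.2 kcal/mol, within the 0.8 kcal/mol allowed; in electronic energy as in free energy, the lower reaction energy belongs to the propyl member.

How often such an estimate holds was counted on some computed cases of the class; for further cases it may hold less often.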